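Student: What does the transition state look like when `CNC(CO)C(=O)O` rearranges to `CNC(O)(O)C1CO1`, and how high does it sit?

The forecaster reasoned that many bonds would have to change in one motion. Let me lay out what the drawn structures show, then go back to that thought. The labelled reaction is `C[NH:4][CH:7](C[OH:8])[C:1](O)=[O:5]>>C[NH:4][C:1](O)([OH:5])[CH:7]1C[O:8]1`. The nitrogen N4 leaves the carbon C7 and ends up on the carboxyl carbon C1: C7-N4 breaks and C1-N4 forms. The hydroxyl oxygen O8 closes a three-membered ring onto C7, meaning that C7-O8 forms. Its hydrogen H8 moves across to the carbonyl oxygen, where O8-H8 breaks and O5-H8 forms. The reacting atoms form a ring of six.

The forecaster argued that O8 would have to approach C7 from the side opposite the departing N4. It reasoned that the same nitrogen would meanwhile have to reach C1, the neighbour of C7. The forecaster concluded that the partial bonds could not all be aligned at once, and that the barrier should therefore be very large. The forecaster judged the product to be the costlier side, and it reasoned that the transition state would then come late. From this it expected the new bond to nitrogen to be fairly advanced, and it expected the hydroxyl bond to hydrogen to be noticeably stretched.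

Now to what the calculation gives, starting with geometry. For the migrating nitrogen, the calculation gives a C1-N4 distance of 1.50 Å at the transition state, against a C1-N4 distance of 1.43 Å at the product end of the path. On this length: the blind forecast of 1.65 Å for C1-N4 at the transition state is 0.15 Å longer than the calculated value and counts as a hit. For the hydroxyl hydrogen, the calculation gives an O8-H8 distance of 0.97 Å at the reactant end of the path and an O8-H8 distance of 1.40 Å at the transition state. On this length: the forecast of 1.25 Å for O8-H8 is 0.15 Å shorter than the calculated value and counts as a hit. The other end of the hydrogen transfer shows an O5-H8 distance of 1.11 Å, and the two bonds at C7 show a C7-O8 distance of 2.06 Å and a C7-N4 distance of 1.94 Å.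

The motion across the saddle point comes with a single imaginary frequency of 657i cm-1. Within that mode, of the stretching of the several forming and breaking bonds in the imaginary mode, O8-H8 makes up 55%, and of the stretching of the several forming and breaking bonds in the imaginary mode, C1-N4 makes up 0%.

For the sequence of events a word on conventions is needed: the charges are IAO charges and the bond orders are of Wiberg's kind, in the IAO basis, at B3LYP-D3(BJ)/def2-SVP. As the calculation has it, the path has a single stage, and along the path C1-N4 changes before O8-H8. For the hydrogen, along the path O5-H8 and O8-H8 change together. As for the ring closure, at the transition state, C7-O8 is less advanced than C7-N4.

Next, how far the bonds have come. By the calculation, C1-N4 has made 81% of its change in bond order at the transition state, while C7-O8 has made 33% of its change in bond order. Over the whole set, the several forming and breaking bonds have made 60% of their change in bond order on average. On the position of the saddle point: the blind forecast that the transition state would be late holds: the saddle point is late.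

Your second question was about height. Here energies are given in electronic energy at ωB97M-V/def2-TZVP//B3LYP-D3(BJ)/def2-SVP in the gas phase, unless something else is named, and a barrier is counted from the minimum at the reactant end of the path. The calculation gives a reaction energy in electronic energy between the minima at the two ends of the path at ωB97M-V/def2-TZVP//B3LYP-D3(BJ)/def2-SVP in the gas phase that comes to 29.7 kcal/mol. For the climb it gives a barrier in electronic energy above the minimum at the reactant end of the path at ωB97M-V/def2-TZVP//B3LYP-D3(BJ)/def2-SVP in the gas phase that comes to 74.2 kcal/mol. On the barrier: the blind forecast of 72.0 kcal/mol for the barrier in electronic energy above the minimum at the reactant end of the path at ωB97M-V/def2-TZVP//B3LYP-D3(BJ)/def2-SVP in the gas phase lies 2.2 kcal/mol under the calculated value.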